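What is the barrier of the step `C[C:4]1=[C:6](C(F)(F)F)[CH2:9][N:7]=[N:5][CH2:3]1>>C[C:4]([C:6](C(F)(F)F)=[CH2:9])=[CH2:3].[N:7]#[N:5]`, and which numbers can be quoted for it?

Two bonds have to break: C9-N7 and C3-N5. C9-C6 rises to a double bond, and so does C4-C3. N5-N7 goes from the double bond drawn in the ring to the triple bond of dinitrogen, and C6-C4 drops to a single bond. The remaining four bonds thus change only in order. As drawn, from left to right, this step is a retro-Diels-Alder loss of dinitrogen from a 3,6-dihydropyridazine to a diene.

The reactant is a six-membered ring. The methyl group stands on C4 and the trifluoromethyl group on C6, while C3 and C9 are the two methylene ends bound to the nitrogen pair. Once both carbon-nitrogen bonds are gone, C3, C4, C6 and C9 remain as a chain of four carbons.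

How high is the saddle point that joins these structures? How does that height change as vibrational and thermal terms enter? What does the choice of standard state do to it? And where does the step end?

The level is ωB97M-V/def2-TZVP//B3LYP-D3(BJ)/def2-SVP in the gas phase and the energies are given in electronic energy, unless something else is named; a barrier is counted from the reactant at its lowest located minimum. For this step the calculation finds a barrier of 13.5 kcal/mol in electronic energy above the reactant at its lowest located minimum at ωB97M-V/def2-TZVP//B3LYP-D3(BJ)/def2-SVP in the gas phase.

Zero-point energy is the vibrational energy that a molecule holds even in its vibrational ground state. With this term included, the step has a barrier of 11.8 kcal/mol in electronic energy with zero-point energy above the reactant at its lowest located minimum at ωB97M-V/def2-TZVP//B3LYP-D3(BJ)/def2-SVP in the gas phase. Going from electronic energy to electronic energy with zero-point energy at B3LYP-D3(BJ)/def2-SVP in the gas phase lowers the barrier, counted from the reactant at its lowest located minimum, by 1.8 kcal/mol.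

Enthalpy is the next kind of energy to ask about. Here the step shows a barrier of 11.9 kcal/mol in enthalpy above the reactant at its lowest located minimum at ωB97M-V/def2-TZVP//B3LYP-D3(BJ)/def2-SVP in the gas phase.

Free energy with harmonic vibrations comes next. The computed step has a barrier of 11.8 kcal/mol in free energy (harmonic, 1 atm) above the reactant at its lowest located minimum at ωB97M-V/def2-TZVP//B3LYP-D3(BJ)/def2-SVP in the gas phase. Going from electronic energy to free energy (harmonic, 1 atm) at B3LYP-D3(BJ)/def2-SVP in the gas phase lowers the barrier, counted from the reactant at its lowest located minimum, by 1.7 kcal/mol.

What does the treatment of the low vibrational modes do to this free energy? The same saddle point then stands at a barrier of 11.8 kcal/mol in free energy (low modes after Grimme, 1 atm) above the reactant at its lowest located minimum at ωB97M-V/def2-TZVP//B3LYP-D3(BJ)/def2-SVP in the gas phase.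

The last choice is the standard state, taken for the harmonic treatment and then for the low-mode treatment. The first of these two gives a barrier of 11.8 kcal/mol in free energy (harmonic, 1 M) above the reactant at its lowest located minimum at ωB97M-V/def2-TZVP//B3LYP-D3(BJ)/def2-SVP in the gas phase. The second gives a barrier of 11.8 kcal/mol in free energy (low modes after Grimme, 1 M) above the reactant at its lowest located minimum at ωB97M-V/def2-TZVP//B3LYP-D3(BJ)/def2-SVP in the gas phase.

The step ends at the diene `C=C(C)C(=C)C(F)(F)F` and `N#N`. The calculation places this end of the path at a reaction energy of -36.0 kcal/mol in electronic energy between the minima at the two ends of the path at ωB97M-V/def2-TZVP//B3LYP-D3(BJ)/def2-SVP in the gas phase. The second figure for the same two ends is a reaction energy of -30.8 kcal/mol in electronic energy between the minima at the two ends of the path at B3LYP-D3(BJ)/def2-SVP in the gas phase.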